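`COC(=O)[C:3](C(C)=O)=[N+:2]=[N-:8].C/[CH:5]=[CH:4]\CC#N`

Look at the two molecules with me, and start with the carbon that carries the diazo unit. C3 bears two carbonyl groups, a methyl ester on one side and an acetyl group on the other. It is joined to N2, the central nitrogen, and N2 is joined to the terminal nitrogen N8. As drawn, N2 has a formal plus charge and N8 a formal minus charge. What sits on the alkene? C5 carries a methyl group and one hydrogen, while C4 carries a cyanomethyl group and one hydrogen, and you can read off the drawing that these two substituents stand cis across C4-C5.

Here is the whole change as drawn: `COC(=O)[C:3](C(C)=O)=[N+:2]=[N-:8].C/[CH:5]=[CH:4]\CC#N>>COC(=O)[C@:3]1(C(C)=O)[N:2]=[N:8][C@@H:5](C)[C@H:4]1CC#N`. As drawn, from left to right, this step is a 1,3-dipolar cycloaddition of a diazo compound to an alkene.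

Now read the right-hand side atom by atom. The drawn product has a ring of five atoms. Walk round it from C3 and you meet N2, N8, C5 and C4, and then you are back at C3. C3-C4 is a new bond, and N8-C5 is a new bond. C3-N2 drops to a single bond, and C4-C5 drops to a single bond. C3 still carries the ester and the acetyl group, C5 its methyl group and C4 its cyanomethyl group. The product has no formal charges.

To follow the path, you need two conventions. Here the level is B3LYP-D3(BJ)/def2-SVP in the gas phase, energies are told in electronic energy and a barrier is measured from the complex of the two partners, save where something else is named. Bond orders are Wiberg bond orders in the IAO basis and charges are IAO charges.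

Keep your eye on C3 and C4, and on N8 and C5: 23% of the way along the stretch of the path in which the bonds change, the electronic energy at B3LYP-D3(BJ)/def2-SVP in the gas phase lies 21.3 kcal/mol above the complex of the two partners; C3-C4 measures 2.50 Å (bond order 0.12), N8-C5 measures 2.25 Å (0.17).

Where does the transition state lie on this stretch? The transition state comes at 48% of the stretch of the path in which the bonds change. How high is it? The climb comes out as a 27.3 kcal/mol barrier at B3LYP-D3(BJ)/def2-SVP in the gas phase, in electronic energy, above the complex of the two partners. Beside it stands a 29.8 kcal/mol barrier at ωB97M-V/def2-TZVP//B3LYP-D3(BJ)/def2-SVP in the gas phase, in electronic energy, above the complex of the two partners.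

How much of their change have the two forming bonds made at the transition state? The two forming bonds have made 43% of their change in bond order at the transition state, on average: by that measure (under 40% early, over 60% late) it is central; where it lies on the way, in per cent of the stretch, is another measure. Along the path the bonds change in one stage.

Turn again to C3 and C4, and to N8 and C5: 74% of the way along the stretch of the path in which the bonds change, the electronic energy at B3LYP-D3(BJ)/def2-SVP in the gas phase lies 18.6 kcal/mol above the complex of the two partners; C3-C4 measures 1.99 Å (bond order 0.68), N8-C5 measures 1.73 Å (0.79).

At 74% of that stretch the path is not yet at its end: the energy there lies 29.2 kcal/mol above the minimum at the product end of the path. The calculation gives a reaction energy of -10.6 kcal/mol at B3LYP-D3(BJ)/def2-SVP in the gas phase, in electronic energy, between the minima at the two ends of the path. On the same geometries the more reliable ωB97M-V/def2-TZVP gives this step a reaction energy of -18.0 kcal/mol.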